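In `FC(F)(F)[C:7]([CH:1]=[CH2:3])=[O:5].C1C[CH:6]=[CH:4]O1>>FC(F)(F)[C:7]1=[CH:1][CH2:3][C@@H:6]2CCO[C@@H:4]2[O:5]1`, the groups on and next to the reacting atoms can be read off the drawing: a trifluoromethyl group sits on the carbonyl carbon C7 of `C=CC(=O)C(F)(F)F`, and a ring oxygen sits on C4 of `C1=COCC1`. As drawn, from left to right, this step is a hetero-Diels-Alder reaction of a heterodiene with an alkene.

The ketone is a vinyl ketone, and its heterodiene is the chain of four atoms that runs from the methylene end C3 through C1 and C7 to the carbonyl oxygen O5. The other molecule on the left is a five-membered ring with one oxygen in it, and its double bond joins C6 and C4, each of which bears one hydrogen. On the right stands one molecule, `FC(F)(F)[C:7]1=[CH:1][CH2:3][C@@H:6]2CCO[C@@H:4]2[O:5]1`, with two rings that share the C6-C4 bond. Two bonds form: C3-C6 joins the methylene end of the ketone to C6, and O5-C4 joins the carbonyl oxygen to C4, which then carries two oxygens. These two new bonds close a six-membered ring of O5, C7, C1, C3, C6 and C4. No bond between two atoms disappears as drawn, but C3-C1, C7-O5 and C6-C4 each drop to a single bond, and C1-C7 rises to a double bond. C6 and C4 are both drawn as stereocentres in the product, each with a defined configuration.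

For both reaction energies the reactant side's energy is taken off the product side's: a difference between the separate, relaxed molecules of the two sides; the geometries, the harmonic frequencies and the energies all come from one level, B3LYP-D3(BJ)/def2-SVP in the gas phase; throughout this class two molecules become one; 298.15 K, every species an ideal gas at 1 atm. A correction of +19.4 kcal/mol leads from this step's reaction energy of -39.2 kcal/mol in electronic energy to -19.8 kcal/mol in free energy. Two molecules end as one, so free motion has turned into vibration: the entropy term alone comes to +15.6 kcal/mol; the remaining +3.8 kcal/mol of the correction comes from zero-point energy and thermal enthalpy. Class aside, over 22,021 computed steps in which two molecules become one, none larger than 28 non-hydrogen atoms, the median of the corrections is +18.1 kcal/mol and four in five fall between +16.1 kcal/mol and +19.7 kcal/mol; where no class is known, add 18.1 kcal/mol to the electronic reaction energy and keep a margin of 2.0 kcal/mol. That margin comes from the classes counted, most of them cycloadditions, and does not hold for every class: many steps that join two molecules add only about 15 kcal/mol. Among 174 counted steps of this class the median correction is +19.1 kcal/mol; +18.3 kcal/mol to +19.8 kcal/mol holds four in five; this step lies inside that range. The class's rule gives a further step's reaction energy in free energy as its electronic reaction energy plus 19.1 kcal/mol, give or take 0.8 kcal/mol, that range's farthest reach from its median; a margin here is on the correction alone, not on the reaction energy's own accuracy. Worked on this step, the rule by the count of molecules gives -21.1 kcal/mol; computed: -19.8 kcal/mol; 1.3 kcal/mol apart, inside the count's margin of 2.0 kcal/mol. The class's rule, worked likewise: -39.2 kcal/mol plus 19.1 kcal/mol gives -20.1 kcal/mol, 0.3 kcal/mol from the computed -19.8 kcal/mol, inside the class's margin of 0.8 kcal/mol; of the two the class's rule lands nearer.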